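What can be read off the drawing alone? The reactant `C[O:6][CH2:3][C@H:8]1C[C@H]1O` is a cyclopropane. One ring carbon, C8, carries a methoxymethyl group; a neighbouring ring carbon carries a hydroxyl group. C3 is the methylene carbon of the side chain, bonded to the ring carbon C8, to the ether oxygen O6 and to the hydrogen H3. O6 carries a methyl group on its other side. The hydroxyl group sits one ring atom away from C8 and touches none of the reacting atoms.

What has to happen? The products are `C[O+:6]=[CH-:3]` and `OC1C[CH2:8]1`. C3-C8 breaks, C3-H3 breaks, and C8-H3 forms. The hydrogen moves from the side-chain carbon to the ring carbon that this carbon leaves, so the reacting atoms C3, H3 and C8 make a ring of three. C3 ends up with only two neighbours, drawn with a negative formal charge beside a positive O6.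

What would one expect from this, with no number at hand? The forecaster reasoned that the step is a carbene insertion into a carbon-hydrogen bond run in reverse. It reasoned that such an insertion should run almost without a barrier of its own, so that the reverse should cost the reaction energy and a small amount on top. The forecaster thought the methoxy oxygen would steady the divalent carbon, but that making such a carbon should still be costly. The forecaster argued that a step of this kind should have a late transition state, close to the pair of fragments. It pictured the carbon-carbon bond stretching first and the hydrogen transfer coming second, so that the path would run in two stages over one saddle point. Within the hydrogen transfer, the old bond at C3 was expected to loosen before the new bond at C8 is completed.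

Before any number can be weighed, two conventions have to be known. For the energies, the level is B3LYP-D3(BJ)/def2-SVP in the gas phase and the energies are given in electronic energy, unless something else is named; a barrier is counted from the minimum at the reactant end of the path. For the bonds, by bond order is meant the Wiberg bond order in the IAO basis.

Where do the three atoms stand on the way up, and what has it cost by then? The calculation gives a point to look at: 26% into the stretch of the path in which the bonds change, the electronic energy at B3LYP-D3(BJ)/def2-SVP in the gas phase stands at 71.6 kcal/mol above the minimum at the reactant end of the path; C8-H3 is 1.76 Å long (bond order 0.08), C3-H3 is 1.12 Å long (0.85), C3-C8 is 2.21 Å long (0.68).

How high is the top? The calculation gives a barrier of 79.8 kcal/mol in electronic energy above the minimum at the reactant end of the path at B3LYP-D3(BJ)/def2-SVP in the gas phase. A second functional on the same geometry gives a barrier of 84.0 kcal/mol in electronic energy above the minimum at the reactant end of the path at ωB97M-V/def2-TZVP//B3LYP-D3(BJ)/def2-SVP in the gas phase. On the height, the blind forecast of 75.0 kcal/mol for the barrier in electronic energy above the minimum at the reactant end of the path at B3LYP-D3(BJ)/def2-SVP in the gas phase came out 4.8 kcal/mol too low.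

Where on the path is that top? According to the calculation, the transition state lies at 37% of the stretch of the path in which the bonds change. On its position, the blind forecast that the transition state would be late does not hold: judged by how far the bond changes have come, the transition state is central.

What remains to be asked is where H3 sits, and how much is left between C3 and the ring, near the product end. According to the calculation, 97% into the stretch of the path in which the bonds change, the electronic energy at B3LYP-D3(BJ)/def2-SVP in the gas phase stands at 67.1 kcal/mol above the minimum at the reactant end of the path; C8-H3 is 1.10 Å long (bond order 0.88), C3-H3 is 2.01 Å long (0.07), C3-C8 is 2.89 Å long (0.06). At this level, and counted from this point, the carbene insertion has a higher barrier of its own than the forecaster expected.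

Does the path fall into separate parts? On its shape, the blind forecast that the path would run in two stages does not hold: the path has a single stage.

And the two bonds to hydrogen, does one go ahead of the other? The calculation finds that C3-H3 is half changed at 41% of the stretch of the path in which the bonds change, and that C8-H3 is half changed at 41% of that stretch. On the sequence, the blind forecast that C3-H3 would change before C8-H3 along the path stays open: the calculation does not settle it.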